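`COc1ccc(NC(=O)Nc2nc(C)c([C:5](C)=[O:4])s2)cc1.[RuH:6]<-1<-2<-3<-4<-5<-6(<-[cH]7[c]1([cH]2[cH]3[c]4([cH]57)C(C)C)C)[N](CC[NH2:1]6)S(=O)(=O)C`

The organic partner here is a methoxyphenyl urea whose far nitrogen is bound to a thiazole ring, and that ring carries a methyl group and the acetyl group you asked about. You wanted to know how that ketone turns into an alcohol, and the first thing to see is that it stands as its own molecule beside a ruthenium complex. Here is the whole step, with the ketone and the ruthenium hydride complex going in, and the alcohol and the ruthenium complex stripped of H6 and H1 coming out: `COc1ccc(NC(=O)Nc2nc(C)c([C:5](C)=[O:4])s2)cc1.[RuH:6]<-1<-2<-3<-4<-5<-6(<-[cH]7[c]1([cH]2[cH]3[c]4([cH]57)C(C)C)C)[N](CC[NH2:1]6)S(=O)(=O)C>>COc1ccc(NC(=O)Nc2nc(C)c([C@@H:5](C)[OH:4])s2)cc1.[Ru:6]<-1<-2<-3<-4<-56([N](CC[NH:1]6)S(C)(=O)=O)<-[cH]6[c]5([cH]4[cH]3[c]2(C(C)C)[cH]16)C`. The origin of both energies and geometries is OrbMol v2, a neural network potential. Keep your eye on the labels from here on, for they carry the whole story. In the ketone, C5 is bonded to O4, to a methyl group and to the thiazole ring. Now read the metal. An arrow in the drawing marks a ligand atom that lends electrons to the metal, and arrows from neighbouring carbons stand together for one side-on hold. The ligands of Ru6 at the start include cymene and a mesylated ethylenediamine. Ru6 also carries H6, the hydride, and N1, an amine nitrogen bearing H1. The step is the reduction of a carbonyl group by a ruthenium hydride and the amine bound beside it. By the drawing, C5-H6 and O4-H1 form while Ru6-H6 and N1-H1 break. The two molecules make up a single complex at the start and at the end. The drawing leaves some questions open. How do the partners lie against each other? In the arrangement computed, the aromatic ring on C5 faces the ring ligand of Ru6. Do H6 and H1 travel as a pair, or does H6 go first? The path runs through to the alcohol, and it is less sure that no ion pair, with the hydride alone moved, lies on the way behind a saddle point of its own. And how far along is each hydrogen at the top? At the transition state the hydride lies nearer to carbon than to the metal but still bridges both, and the proton is on the move. Now read the figures in pairs, taking the hydride first. C5-H6 comes to 1.20 Å at the top, and at the top Ru6-H6 reads 2.02 Å. Then comes the proton. N1-H1 reads 1.14 Å at the top, and at the top O4-H1 stands at 1.38 Å. Next is the frame around the moving atoms. Ru6-N1 is 2.10 Å at the top, and O4-C5 comes to 1.34 Å at the top. The angles complete the picture. The angle Ru6-H6-C5 is 147° at the top, and at the top the angle N1-H1-O4 comes to 167°. No bond lengths are given for the start and the end, as too few were checked. Now to the energies. OrbMol v2 was fitted to ωB97M-V/def2-TZVPD; a small network taught at that level on like steps corrected the electronic energies. Zero-point energy is not part of the electronic energies, and a hydrogen moves in this step. Counting starts at the starting minimum, with gas-phase electronic energy. The ketone and the complex cross a 19.8 kcal/mol barrier on the way to the alcohol. The barrier starts from a single arrangement and conformer of the partners, and a lower one may exist. Counted from the start, the final form is 4.5 kcal/mol higher. This is a single step of the cycle, from a complex taken as already formed.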